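The discussion begins at the reactant end of the path, with a ketene carrying an isopropyl group and a carbonyl compound carrying a difluorophenyl ring, and the reaction as drawn is `CC(C)[CH:3]=[C:8]=O.Fc1cc(F)cc([CH:9]=[O:4])c1>>CC(C)[C@@H:3]1[C:8](=O)[O:4][C@H:9]1c1cc(F)cc(F)c1`.

As drawn, from left to right, this step is a [2+2] cycloaddition of a ketene with a carbonyl compound to a beta-lactone.

In the ketene, C3 bears the isopropyl group and one hydrogen, and it is double-bonded to C8, which in turn is double-bonded to an oxygen atom. In the carbonyl partner, C9 bears one hydrogen and the ring with its two fluorine atoms, and it is double-bonded to O4. Two bonds form, C3-C9 and C8-O4. C3-C8 drops to a single bond, and C9-O4 drops to a single bond. The oxygen atom on C8 stays doubly bonded. The isopropyl group stays on C3 and the difluorophenyl ring stays on C9. The atoms C3, C8, O4 and C9 make up the new ring. The drawn product is a beta-lactone with a four-membered ring.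

What the drawn structures leave open concerns the path between the two ends. Two conventions apply from here on. The level is B3LYP-D3(BJ)/def2-SVP in the gas phase and the energies are given in electronic energy, unless something else is named; a barrier is counted from the complex of the two partners. The charges are IAO charges and the bond orders are of Wiberg's kind, in the IAO basis.

The atoms to look at are C3 with C9 and C8 with O4, the pairs that the new bonds join. 3% into the stretch of the path in which the bonds change, the electronic energy at B3LYP-D3(BJ)/def2-SVP in the gas phase stands at 13.2 kcal/mol above the complex of the two partners; C3-C9 is 2.78 Å long (bond order 0.03), C8-O4 is 2.22 Å long (0.09).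

Where on the path does the transition state lie? The transition state lies at 33% of the stretch of the path in which the bonds change. Judged by how far the bond changes have come, the transition state is early.

How high does it stand? The calculation gives a 22.9 kcal/mol barrier in electronic energy above the complex of the two partners at B3LYP-D3(BJ)/def2-SVP in the gas phase. Beside it stands a 27.5 kcal/mol barrier in electronic energy above the complex of the two partners at ωB97M-V/def2-TZVP//B3LYP-D3(BJ)/def2-SVP in the gas phase.

C8-O4 joins the central ketene carbon to the carbonyl oxygen, and C3-C9 joins the two remaining carbons. At the transition state, which of these two new bonds has come further? At the transition state, C3-C9 is less advanced than C8-O4.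

Do the two bonds change together or one after the other? Along the path C3-C9 lags behind C8-O4. C8-O4 reaches half of its change at 32% of the stretch of the path in which the bonds change, and C3-C9 reaches half of its change at 54% of that stretch. Along the path the bonds change in one stage.

The same two pairs, C3 with C9 and C8 with O4, are the atoms to read once more. 75% into the stretch of the path in which the bonds change, the electronic energy at B3LYP-D3(BJ)/def2-SVP in the gas phase stands at 12.8 kcal/mol above the complex of the two partners; C3-C9 is 2.01 Å long (bond order 0.71), C8-O4 is 1.41 Å long (0.92).

The point at 75% of that stretch is not the path's end: its energy stands 37.9 kcal/mol above the minimum at the product end of the path. The step as drawn has a reaction energy of -25.1 kcal/mol in electronic energy between the minima at the two ends of the path at B3LYP-D3(BJ)/def2-SVP in the gas phase.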